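The bonds that have to be made and broken go by the atom labels of the reaction as drawn: `CC(=O)N(C)c1ccc([C:5]2=[CH:6][C:7](=[O:8])[C:4](=[O:2])[O:1]2)cc1>>CC(=O)N(C)c1ccc([C:5]([CH:6]=[C:7]=[O:8])=[O:1])cc1.[C-:4]#[O+:2]`.

As drawn, from left to right, this step is a loss of carbon monoxide from a furan-2,3-dione to an alpha-oxoketene.

Which bonds are lost? Two bonds break, O1-C4 and C4-C7. No pair of atoms that is unbonded in the reactant is bonded in the products, and no bond forms.

What surrounds these two bonds in the reactant? The molecule holds a five-membered ring. Its atoms, in order, are O1, C4, C7, C6 and C5. O1 is the ring oxygen, bonded to C4 and to C5. C4 carries O2 as a carbonyl oxygen, and C7 carries O8 as a carbonyl oxygen. The two carbonyl carbons are neighbours in the ring, joined by C4-C7. C6 bears one hydrogen, and C6-C5 is the double bond of the ring.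

What stands on C5? C5 carries a benzene ring. At the para position of that benzene ring stands a nitrogen bearing a methyl group and an acetyl group. The bonds of this substituent are drawn alike on both sides of the reaction.

What is new in the products? The five-membered ring is open. O1-C5 rises to a double bond, and C5 is now a ketone carbon that keeps its benzene ring. C6-C5 drops to a single bond. C7-C6 rises to a double bond, and C6, C7 and O8 make up the ketene unit. C4-O2 rises to a triple bond: C4 and O2 leave as carbon monoxide, drawn with a negative charge on C4 and a positive charge on O2.

Both barriers are electronic energies in the gas phase, counted from the reactant at its lowest located minimum, on geometries from B3LYP-D3(BJ)/def2-SVP.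

Between B3LYP/def2-SVP and B3LYP-D3(BJ)/def2-SVP this step's barrier moves by -0.2 kcal/mol: from 28.7 kcal/mol to 28.5 kcal/mol.

In its class, 219 steps computed alike, the same change comes to -0.5 kcal/mol in the median and to between -1.0 kcal/mol and -0.2 kcal/mol in eight of ten: this step lies at the upper edge of that span.

The class's median move, -0.5 kcal/mol, is small: what counts on a next step of this class computed alike is the allowance: the barrier at B3LYP/def2-SVP with the median added came within 0.5 kcal/mol of the barrier at B3LYP-D3(BJ)/def2-SVP in eight of ten or more of these steps.

For this step too the sum came within the allowance: 28.2 kcal/mol, 0.3 kcal/mol from its barrier at B3LYP-D3(BJ)/def2-SVP.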